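`CC[N:2]=[N+:7]=[N-:9].C1COC([C:6]#[CH:4])O1`

We begin with the bonds N2-C4 and N9-C6, the two that have to be made in `CC[N:2]=[N+:7]=[N-:9].C1COC([C:6]#[CH:4])O1>>CC[n:2]1[n:7][n:9][c:6](C2OCCO2)[cH:4]1`. As drawn, no bond has to be broken outright. N2 carries the ethyl group and stands at one end of the chain N2, N7, N9; N9 stands at the other end. C4 and C6 are the two carbons of the triple bond in `[CH:4]#[C:6]C1OCCO1`: C4 carries a hydrogen, and C6 carries the ring with the two oxygens. N2 goes to C4 and N9 goes to C6, which puts the ethyl group on the new ring next to C4.

As drawn, from left to right, this step is a 1,3-dipolar cycloaddition of an azide to an alkyne.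

At the saddle point, the reacting atoms N2, N7, N9, C6 and C4 form a ring of five atoms. That saddle point and the minima on both sides are optimised at B3LYP-D3(BJ)/def2-SVP, and every other level on our board is a single point on those structures. Two questions stand open. How high is this saddle point above the complex of the two partners? And how far does that number differ from one level to the next?

The setting, unless another is named: electronic energy, B3LYP-D3(BJ)/def2-SVP, the gas phase, with a barrier measured from the complex of the two partners. The calculation gives a barrier that comes to 19.7 kcal/mol in electronic energy above the complex of the two partners at B3LYP-D3(BJ)/def2-SVP in the gas phase. For the step as a whole, we write down a -71.5 kcal/mol reaction energy in electronic energy between the minima at the two ends of the path at B3LYP-D3(BJ)/def2-SVP in the gas phase.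

Now we put B3LYP/def2-SVP on the board. Here the step has a barrier that comes to 20.2 kcal/mol in electronic energy above the complex of the two partners at B3LYP/def2-SVP//B3LYP-D3(BJ)/def2-SVP in the gas phase. Its two ends come with a -71.2 kcal/mol reaction energy in electronic energy between the minima at the two ends of the path at B3LYP/def2-SVP//B3LYP-D3(BJ)/def2-SVP in the gas phase. In electronic energy in the gas phase, the change from B3LYP-D3(BJ)/def2-SVP to B3LYP/def2-SVP//B3LYP-D3(BJ)/def2-SVP moves the barrier, counted from the complex of the two partners, by 0.5 kcal/mol: the two values count as about the same.

The remaining level on our board is M06-2X/def2-TZVP. For this one we compute a barrier that comes to 24.6 kcal/mol in electronic energy above the complex of the two partners at M06-2X/def2-TZVP//B3LYP-D3(BJ)/def2-SVP in the gas phase. The two ends of the step come with a -70.7 kcal/mol reaction energy in electronic energy between the minima at the two ends of the path at M06-2X/def2-TZVP//B3LYP-D3(BJ)/def2-SVP in the gas phase. In electronic energy in the gas phase, the change from B3LYP-D3(BJ)/def2-SVP to M06-2X/def2-TZVP//B3LYP-D3(BJ)/def2-SVP raises the barrier, counted from the complex of the two partners, by 4.9 kcal/mol.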